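`O=[CH:9]/[C:5](O)=[CH:2]\O`

Question: which bonds change when this three-carbon aldehyde is converted into its ketene isomer, and what does the calculation give for the barrier of that step? The aldehyde carbon C9 bears H9 and a doubly bonded oxygen; next to it stands C5, which carries a hydroxyl group and is doubly bonded to C2, and C2 bears a hydroxyl group and one hydrogen: `O=[CH:9]/[C:5](O)=[CH:2]\O>>O=[C:9]=[C:5](O)[CH2:2]O`. The bonds that change in this step: a carbon-hydrogen bond forms, a carbon-hydrogen bond breaks, a carbon-carbon single bond becomes a double bond and a carbon-carbon double bond becomes a single bond; the members of its class, steps that start from one molecule, drawn from a public data set and recomputed here, share this pattern. In the steps of one class the same bonds change and the same ones share an atom; the members have at most 8 non-hydrogen atoms.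

The reactant is an enediol whose carbon-carbon double bond stands directly on the aldehyde group, and C5 is the atom shared by the two carbon-carbon bonds that change. The hydrogen that changes partner is H9, the aldehyde hydrogen on C9. C2 and C9 are both joined to C5, so the hydrogen moves between the two ends of the three-carbon chain. C9-H9 breaks and C2-H9 forms. C5-C9 rises to a double bond, and C5-C2 drops to a single bond. At the saddle point the reacting atoms C2, C5, C9 and H9 form a ring of four atoms. New in the product is the ketene unit, in which C9 carries no hydrogen and is doubly bonded to its oxygen and to C5, and a hydroxymethyl group on C5, in which C2 bears two hydrogens, the former H9 among them, beside its hydroxyl group.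

In this class one molecule passes through the saddle point; level, geometries and harmonic frequencies: B3LYP-D3(BJ)/def2-SVP; an ideal gas, 298.15 K, 1 atm; barriers count from the minimum at the reactant end of the path. From electronic to Gibbs free energy a barrier adds three changes: zero-point energy, thermal enthalpy, and entropy times minus the temperature. The electronic barrier of this step, 68.0 kcal/mol, becomes 64.5 kcal/mol in free energy: the correction amounts to -3.5 kcal/mol. -3.8 kcal/mol is the median correction over 194 of the class's steps, and -4.5 kcal/mol to -2.9 kcal/mol holds four in five of them; the step told here lies inside that range. With 3.8 kcal/mol taken off, the electronic barrier met the barrier in free energy within 0.9 kcal/mol in at least four of five counted steps; the same serves for a further step of the class. Here: 68.0 kcal/mol less 3.8 kcal/mol leaves 64.2 kcal/mol, against 64.5 kcal/mol computed: 0.3 kcal/mol apart, inside the margin.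

How often such an estimate holds was counted on some computed cases of the class; for further cases it may hold less often.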